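A: Take the drawing: `N(C(C)=O)(C[CH:6]=[CH2:3])c1[c:1]c(Nc2nc3c(C#N)cnn3c(c2)NC2CC2)c(F)cc1C1CC1>>C1C(Nc2n3ncc(c3nc(Nc3c(F)cc(C4CC4)c4[c:1]3[CH2:3][CH:6]CN4C(C)=O)c2)C#N)C1`. C1 is the radical carbon of the benzene ring and bears no hydrogen. One ring neighbour of C1 carries the amide nitrogen, the other carries the amino nitrogen that links to the fused bicycle with the cyano group. Further round the ring stand a fluorine, next to the amino-bearing carbon, and a cyclopropyl group, next to the amide-bearing carbon.

B: And what sits on the amide nitrogen?

A: An acetyl group and an allyl group. C6 is the inner alkene carbon, joined to the methylene on nitrogen, and C3 is the terminal alkene carbon. The change drawn is a closure of a six-membered ring by an aryl radical onto an allyl group.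

B: Which bonds change?

A: C3-C1 forms, and C3-C6 becomes a single bond. The product carries its unpaired electron on C6.

B: Then the open questions. How far apart are C3 and C1 in the transition structure, and what has happened to C3-C6 there? How high is the barrier, and where does the step finish?

A: The transition state shows C3-C1 of length 2.37 Å in the transition state, beside C3-C6 of length 1.34 Å at the transition state.

B: What are the values on either side of it?

A: The reactant has a C3-C6 length of 1.32 Å at the start of the path. The product has C3-C6 of length 1.49 Å at the end of the path and a C3-C1 distance of 1.51 Å at the path's product end.

B: Now the energy.

A: For this step, gas-phase electronic energy is meant, counted from the reactant-side minimum. OrbMol v2 (a neural network potential) produced the geometries and energies. The computation gives a 3.8 kcal/mol barrier. One initial conformer lies behind the barrier.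

B: And the balance of the whole step?

A: The step comes with a reaction energy of -38.9 kcal/mol, from start to end of the path. The potential was fitted to ωB97M-V with def2-TZVPD.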